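Which bonds have to be made and broken in `COC(OC)c1ccc[c:9]([N:4]=[N+:3]=[N-:8])[n:5]1>>COC(OC)c1ccc[c:9]2[n:4][n:3][n:8][n:5]12`? As drawn, N5-N8 forms, and no bond breaks. C9, next to N5 in the six-membered ring, carries the azide chain N4, N3, N8. N8 is the end of that chain, so joining it to N5 closes a new ring through C9, N4 and N3. The product as drawn has a five-membered ring fused to the six-membered ring. The other ring carbon next to N5 bears the dimethoxymethyl group, which stays as drawn on both sides. The step drawn here, read from left to right, is an azide-tetrazole ring closure.

What has a sceptic to know before accepting any number for this step? How high is the barrier to forming N5-N8? How far does that figure differ from one level to another? Where does the product stand against the reactant?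

The saddle point and the minima on both sides were optimised at B3LYP-D3(BJ)/def2-SVP, and each other level is a single point on those geometries. Here the level is B3LYP-D3(BJ)/def2-SVP in the gas phase, energies are told in electronic energy and a barrier is measured from the reactant at its lowest located minimum, save where something else is named.

Begin with the differences, and with the level that carries a new basis set and lacks the dispersion term. With B3LYP-D3(BJ)/def2-SVP as the reference, B3LYP/6-31G(d)//B3LYP-D3(BJ)/def2-SVP gives a barrier, counted from the reactant at its lowest located minimum, that is 1.8 kcal/mol lower, in electronic energy in the gas phase. What of the level on that same basis set that carries the dispersion term? With B3LYP-D3(BJ)/def2-SVP as the reference, B3LYP-D3(BJ)/6-31G(d)//B3LYP-D3(BJ)/def2-SVP gives a barrier, counted from the reactant at its lowest located minimum, that is 2.9 kcal/mol lower, in electronic energy in the gas phase.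

Three levels remain, and they share one basis set. What does the first of them do? With B3LYP-D3(BJ)/def2-SVP as the reference, M06-2X/def2-TZVP//B3LYP-D3(BJ)/def2-SVP gives a barrier, counted from the reactant at its lowest located minimum, that is 3.1 kcal/mol higher, in electronic energy in the gas phase. And the second? With B3LYP-D3(BJ)/def2-SVP as the reference, PBE0-D3(BJ)/def2-TZVP//B3LYP-D3(BJ)/def2-SVP moves the barrier, counted from the reactant at its lowest located minimum, by no more than 0.4 kcal/mol, in electronic energy in the gas phase: the two values count as about the same. The third still has to be asked about. With B3LYP-D3(BJ)/def2-SVP as the reference, ωB97X-D/def2-TZVP//B3LYP-D3(BJ)/def2-SVP gives a barrier, counted from the reactant at its lowest located minimum, that is 1.5 kcal/mol higher, in electronic energy in the gas phase.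

Those are differences, and the sceptic still wants the figures themselves, in the same sequence. In the calculation, level after level on the same structures (the saddle point and the minima on both sides, from B3LYP-D3(BJ)/def2-SVP), the barrier in electronic energy above the reactant at its lowest located minimum in the gas phase reads 20.1 kcal/mol at B3LYP-D3(BJ)/def2-SVP, 18.3 kcal/mol at B3LYP/6-31G(d), 17.2 kcal/mol at B3LYP-D3(BJ)/6-31G(d), 23.2 kcal/mol at M06-2X/def2-TZVP, 19.7 kcal/mol at PBE0-D3(BJ)/def2-TZVP and 21.6 kcal/mol at ωB97X-D/def2-TZVP.

One question remains, and it concerns the two ends of the path: what does the new ring cost or return, level by level? The geometry's own level has a reaction energy that comes to 1.5 kcal/mol between the reactant and the product, each at its lowest located minimum, in electronic energy at B3LYP-D3(BJ)/def2-SVP in the gas phase. The pair on the other basis set has a reaction energy that comes to -0.7 kcal/mol between the reactant and the product, each at its lowest located minimum, in electronic energy at B3LYP/6-31G(d)//B3LYP-D3(BJ)/def2-SVP in the gas phase and a reaction energy that comes to -2.0 kcal/mol between the reactant and the product, each at its lowest located minimum, in electronic energy at B3LYP-D3(BJ)/6-31G(d)//B3LYP-D3(BJ)/def2-SVP in the gas phase. The remaining three levels give a reaction energy that comes to -1.5 kcal/mol between the reactant and the product, each at its lowest located minimum, in electronic energy at M06-2X/def2-TZVP//B3LYP-D3(BJ)/def2-SVP in the gas phase, a reaction energy that comes to -3.8 kcal/mol between the reactant and the product, each at its lowest located minimum, in electronic energy at PBE0-D3(BJ)/def2-TZVP//B3LYP-D3(BJ)/def2-SVP in the gas phase and a reaction energy that comes to -2.5 kcal/mol between the reactant and the product, each at its lowest located minimum, in electronic energy at ωB97X-D/def2-TZVP//B3LYP-D3(BJ)/def2-SVP in the gas phase.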